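The forecaster had the two drawn molecules, the list of bonds that change, and the note that the exo path was meant; it had no energy, no length and no bond order from any calculation. The whole step is `o1[cH:9][cH:1][cH:7][cH:4]1.O=C1C=CC(=O)[CH:3]=[C:2]1Br>>O=C1C=CC(=O)[C@H:3]2[C@H:4]3O[C@H:9]([CH:1]=[CH:7]3)[C@@:2]12Br`. To name the two molecules, partner A is `[cH:7]1[cH:1][cH:9]o[cH:4]1`, which bears C1, C4, C7 and C9, and partner B is `O=C1C=CC(=O)[C:2](Br)=[CH:3]1`, which bears C2 and C3. Partner A is a five-membered ring with one oxygen, and C9 and C4 are the two carbons next to that oxygen. In partner B, C2 carries the bromine and C3 carries a hydrogen, and each of them stands next to a carbonyl group. C9-C2 forms and C4-C3 forms, so a new six-membered ring closes, bridged by the oxygen of partner A. Inside partner A, C1-C7 rises to a double bond and C9-C1 and C4-C7 drop to single bonds, while C2-C3 of partner B drops to a single bond.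

From these drawings the forecaster reasoned that the two carbonyl groups and the bromine make the double bond of partner B hungry for electrons. It thought that partner A has electrons to give but is reluctant to give up its ring of alternating bonds. A barrier of middling height was therefore expected. On the two new bonds, the forecaster argued that the bromine makes C2 a poorer place to bond than C3, so that C4-C3 should be the tighter contact and C9-C2 the longer one at the saddle point. The forecaster judged that the step gives off a fair amount of energy and that the two partners suit each other electronically, so the transition state should come early.

Now to the computed geometry. The reacting atoms form a ring of six atoms at the exo saddle point, which has a single imaginary frequency of 433i cm-1. On the bromine side, the optimised structure shows a C9-C2 distance of 2.32 Å at the transition state. For this contact, the forecast of 2.45 Å for C9-C2 came out 0.13 Å too long, which counts as a hit. At the hydrogen-bearing carbon the calculation finds a C4-C3 distance of 1.89 Å. The forecast of 2.15 Å for C4-C3 came out 0.26 Å too long. For scale, the finished adduct has a C9-C2 distance of 1.57 Å at the product end of the path and a C4-C3 distance of 1.58 Å.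

Lengths tell only part of how far a bond has come, and bond orders tell the rest. A word on terms: by bond order is meant the Wiberg bond order in the IAO basis, by charge the IAO charge, at B3LYP-D3(BJ)/def2-SVP. By that count, C9-C2 stands at 34% of its change in bond order at the transition state, and C4-C3 stands at 61% of its change in bond order. Looking at both, on average the two forming bonds stand at 48% of their change in bond order. As to where the saddle point sits along the way, the blind forecast that the transition state would be early does not hold: this is a central transition state. Electrons have also moved between the two molecules, since partner A has given up 0.25 e of charge at the transition state.

What remains is the height of the climb. Throughout, energies are given in electronic energy at ωB97M-V/def2-TZVP//B3LYP-D3(BJ)/def2-SVP in the gas phase, unless something else is named, and a barrier is counted from the separated molecules. Bending the two molecules into shape has its price: the electronic distortion energy of partner A at B3LYP-D3(BJ)/def2-SVP in the gas phase, 23.8 kcal/mol, is larger than that of partner B, 17.8 kcal/mol. Against that stands an electronic interaction energy of -27.5 kcal/mol between the two distorted partners at the transition state at B3LYP-D3(BJ)/def2-SVP in the gas phase. With the geometry method itself, the result is a barrier of 14.0 kcal/mol in electronic energy above the separated molecules at B3LYP-D3(BJ)/def2-SVP in the gas phase. The overall step comes with a -11.6 kcal/mol reaction energy in electronic energy between the separate, relaxed molecules of the two sides at ωB97M-V/def2-TZVP//B3LYP-D3(BJ)/def2-SVP in the gas phase. The refined single-point energy yields a barrier of 16.9 kcal/mol in electronic energy above the separated molecules at ωB97M-V/def2-TZVP//B3LYP-D3(BJ)/def2-SVP in the gas phase. On this height, the blind forecast of 15.0 kcal/mol for the barrier in electronic energy above the separated molecules at ωB97M-V/def2-TZVP//B3LYP-D3(BJ)/def2-SVP in the gas phase came out 1.9 kcal/mol too low, which counts as a hit.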